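Let us put the first member on the board and read it slowly: `COC(=O)C[N+:1](=[CH2:5])[CH-:6][C:7](C)=[C:10](C)[CH3:8]>>COC(=O)C[N:1]([CH3:5])/[CH:6]=[C:7](/C)[C:10](C)=[CH2:8]`. N1 carries three groups: a methylene end, C5; the chain that begins at C6; and the group that we vary. As drawn, N1 has a formal plus charge and C6 a formal minus charge. The chain runs on through C7, which bears a methyl group, to C10, which bears a methyl group of its own and also C8, the carbon that holds H8.

What must happen is the same in all five members. H8 moves from C8 to C5: H8-C5 forms and H8-C8 breaks. In the same step, C7-C6 and C8-C10 rise to double bonds, while C10-C7 and N1-C5 drop to single bonds.

Only the group on N1 differs. N1 is bonded directly to C5, the carbon that takes up H8, while C8 stands at the other end of the chain. Three of the groups reach N1 through a methylene carbon. In the (methoxycarbonyl)methyl member, that carbon bears the ester group; in the methoxymethyl and acetoxymethyl members, it bears an oxygen. The isopropyl member, `[CH2:5]=[N+:1]([CH-:6][C:7](C)=[C:10](C)[CH3:8])C(C)C`, joins N1 to a carbon with two methyl groups. The 4-pyridyl member, `[CH2:5]=[N+:1]([CH-:6][C:7](C)=[C:10](C)[CH3:8])c1ccncc1`, joins N1 to a ring carbon opposite the ring nitrogen.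

How high is the barrier in each of these, and which other quantity moves from member to member along with it? Before we write any energy, we agree that unless something else is named, an energy here is an electronic energy at ωB97M-V/def2-TZVP on geometries from B3LYP-D3(BJ)/def2-SVP in the gas phase and a barrier is counted from the reactant at its lowest located minimum.

We start with two members side by side, and in the calculation the barrier in electronic energy above the reactant at its lowest located minimum at ωB97M-V/def2-TZVP//B3LYP-D3(BJ)/def2-SVP in the gas phase for the (methoxycarbonyl)methyl member, 6.5 kcal/mol, and that for the isopropyl member, 6.8 kcal/mol, are about the same. Next on the board comes a barrier of 6.0 kcal/mol in electronic energy above the reactant at its lowest located minimum at ωB97M-V/def2-TZVP//B3LYP-D3(BJ)/def2-SVP in the gas phase for the methoxymethyl member. The remaining pair brings us to the 4-pyridyl and acetoxymethyl members, where the barrier in electronic energy above the reactant at its lowest located minimum at ωB97M-V/def2-TZVP//B3LYP-D3(BJ)/def2-SVP in the gas phase for the 4-pyridyl member, 5.0 kcal/mol, and that for the acetoxymethyl member, 5.1 kcal/mol, are about the same. The five together span a range of 1.8 kcal/mol between the lowest and the highest value of the barrier in electronic energy above the reactant at its lowest located minimum at ωB97M-V/def2-TZVP//B3LYP-D3(BJ)/def2-SVP in the gas phase in the series.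

We write the next quantity for all five at once. In rising order of the reaction energy in electronic energy between the reactant and the product, each at its lowest located minimum at ωB97M-V/def2-TZVP//B3LYP-D3(BJ)/def2-SVP in the gas phase: the 4-pyridyl member, -35.5 kcal/mol; the acetoxymethyl member, -31.8 kcal/mol; the (methoxycarbonyl)methyl member, -29.3 kcal/mol, and the methoxymethyl member, -28.9 kcal/mol, about the same; the isopropyl member, -25.4 kcal/mol. Does the reaction energy go along with the barrier here?

Among the five members, in every pair that differs in both, the lower barrier in electronic energy above the reactant at its lowest located minimum at ωB97M-V/def2-TZVP//B3LYP-D3(BJ)/def2-SVP in the gas phase goes with the lower reaction energy between the reactant and the product, each at its lowest located minimum.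

Now to the saddle point itself. By bond order is meant the Wiberg bond order in the IAO basis, at B3LYP-D3(BJ)/def2-SVP. Where on the path does the saddle point stand? The transition state is early in all five members.

Where is H8 at that point, between C8 and C5, in the member we drew? The optimised structure has lengths of 1.56 Å for H8-C5 and 1.25 Å for H8-C8 at the transition state of the (methoxycarbonyl)methyl member. H8-C5 stands at 31% of its change in bond order, and H8-C8 stands at 33% of its change in bond order. H8-C8 and H8-C5 are about equally far along at the transition state of the (methoxycarbonyl)methyl member.

We then ask the same of the member with the ring on N1, where the calculation finds lengths of 1.61 Å for H8-C5 and 1.22 Å for H8-C8 at the transition state of the 4-pyridyl member. H8-C5 stands at 25% of its change in bond order, and H8-C8 stands at 26% of its change in bond order. H8-C8 and H8-C5 are about equally far along at the transition state of the 4-pyridyl member.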